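Start with what is drawn: `CC(=O)/[CH:7]=[CH:4]/[CH:5]=[CH2:2].Clc1ccccc1[CH:1]=[O:9]>>CC(=O)[C@H:7]1[CH:4]=[CH:5][CH2:2][C@H:1](c2ccccc2Cl)[O:9]1`. The dienone `CC(=O)/[CH:7]=[CH:4]/[CH:5]=[CH2:2]` carries its acetyl group on C7, and its other end, C2, is a bare methylene. The aldehyde `Clc1ccccc1[CH:1]=[O:9]` has its aryl ring on C1, and that ring bears a chlorine on the carbon next to the one attached to C1. C2-C1 and C7-O9 form in the same step and close a six-membered ring, `CC(=O)[C@H:7]1[CH:4]=[CH:5][CH2:2][C@H:1](c2ccccc2Cl)[O:9]1`. In the same drawing C5-C4 rises to a double bond, and C4-C7, C2-C5 and C1-O9 each drop to a single bond.

The second member swaps that aldehyde for `Fc1cccc([CH:1]=[O:9])c1`, with a 3-fluorophenyl group in place of the 2-chlorophenyl group. The varied group stands on C1, an atom that gains a bond. The halogen itself sits on the ring, away from the reacting atoms.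

The forecaster reasoned that the barrier would depend mainly on how electron-poor C1 is. A fluorine at the meta position should withdraw through the bonds alone and activate the aldehyde mildly. A chlorine at the ortho position should withdraw more strongly through the bonds. It should also twist the carbonyl slightly out of the ring plane and make C1 more electrophilic. The forecaster expected the 2-chlorophenyl member to have the lower barrier by a stated gap.

Unless something else is named, barriers are counted from the separated molecules and given in electronic energy, in the gas phase, at ωB97M-V/def2-TZVP//B3LYP-D3(BJ)/def2-SVP. The blind forecast that the 2-chlorophenyl member would have the lower barrier holds: the barrier in electronic energy above the separated molecules at ωB97M-V/def2-TZVP//B3LYP-D3(BJ)/def2-SVP in the gas phase for the 3-fluorophenyl member, 27.1 kcal/mol, is higher than that for the 2-chlorophenyl member, 25.5 kcal/mol. On the size of the gap, the blind forecast of 1.5 kcal/mol for the gap by which the 2-chlorophenyl member would lie below the other, both barriers taken in electronic energy above the separated molecules at ωB97M-V/def2-TZVP//B3LYP-D3(BJ)/def2-SVP in the gas phase, came out 0.1 kcal/mol too small, which counts as a hit. Side by side, the barrier in electronic energy above the separated molecules at ωB97M-V/def2-TZVP//B3LYP-D3(BJ)/def2-SVP in the gas phase of the 3-fluorophenyl member lies 1.6 kcal/mol above that of the 2-chlorophenyl member.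

Now the transition states. In the 2-chlorophenyl member the reacting atoms form a ring of six atoms, exo, with the acetyl carbonyl group s-cis to the C4-C7 double bond; in the 3-fluorophenyl member they form a ring of six atoms, exo, with that carbonyl group again s-cis. The varied group stands on C1. The bond to ask about is C2-C1, and then C7-O9. Bond orders are Wiberg bond orders in the IAO basis, at B3LYP-D3(BJ)/def2-SVP. The two members are about the same in the C2-C1 distance, the C7-O9 distance, the mean share of their change in bond order that the two forming bonds have made and the synchronicity, all at the transition state. The transition state is central in both members.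

Closing the ring ends the step, and the reaction energy in electronic energy between the separate, relaxed molecules of the two sides at ωB97M-V/def2-TZVP//B3LYP-D3(BJ)/def2-SVP in the gas phase for the 3-fluorophenyl member, -22.4 kcal/mol, is higher than that for the 2-chlorophenyl member, -24.6 kcal/mol. One more look at the two barriers: the barrier in electronic energy above the separated molecules at B3LYP-D3(BJ)/def2-SVP in the gas phase for the 2-chlorophenyl member, 20.7 kcal/mol, is lower than that for the 3-fluorophenyl member, 22.6 kcal/mol.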